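What does it cost to break the one bond of this four-membered ring that has to go? The step as drawn is `C[C@H:7]1[CH2:4][C:3](C2CC2)=[N:1]1>>C/[CH:7]=[N:1]/[C:3](C1CC1)=[CH2:4]`. As drawn, from left to right, this step is a four-electron ring opening of a 1-azetine.

Start with the drawing. The reactant is a four-membered ring of one nitrogen and three carbons. Going round it, N1 is double-bonded to C3, C3 is joined to the methylene carbon C4, C4 to C7, and C7 back to N1. C3 carries a cyclopropyl group, and C7 carries a methyl group and one hydrogen. Those two groups are the only substituents on the ring. One bond breaks, C4-C7, and no new bond forms between atoms that were apart. The ring opens into a chain. C4-C3 rises to a double bond and N1-C7 rises to a double bond, while C3-N1 drops to a single bond.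

The drawing leaves several things open. How far apart are C4 and C7 at the top of the path? Do the three other bonds move along with the breaking one, or do they wait? Does charge gather on one carbon of the breaking bond? How high is the top, and where does the step end?

Take the breaking bond. The optimised structures have C4-C7 at 1.56 Å at the reactant end of the path and C4-C7 at 2.11 Å at the transition state. The bond orders are of Wiberg's kind, in the IAO basis and the charges are IAO charges, at B3LYP-D3(BJ)/def2-SVP. The breaking bond shows up as C4-C7 with a bond order of 0.58 at the transition state, and C4-C7 stands at 44% of its change in bond order. Beside it stand C4-C3 with a bond order of 1.31, N1-C7 with a bond order of 1.32 and C3-N1 with a bond order of 1.52. The transition state is central, and along the path the bonds change in one stage.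

Now the two carbons of the breaking bond. The calculation places C4 with a charge of -0.29 e at the reactant end of the path and C7 with a charge of 0.03 e. Next come C4 with a charge of -0.37 e at the transition state and C7 with a charge of 0.07 e.

That leaves the climb itself. What follows is free energy (low modes after Grimme, 1 atm) at M06-2X/def2-TZVP on geometries from B3LYP-D3(BJ)/def2-SVP in the gas phase wherever nothing else is named, with each barrier counted from the reactant at its lowest located minimum. Keeping the structures of the saddle point and of the minima on both sides as B3LYP-D3(BJ)/def2-SVP gave them, the barrier in free energy (low modes after Grimme, 1 atm) above the reactant at its lowest located minimum in the gas phase is 29.8 kcal/mol at B3LYP-D3(BJ)/def2-SVP, 32.5 kcal/mol at M06-2X/6-311+G(d,p), 31.6 kcal/mol at PBE0-D3(BJ)/def2-TZVP, 33.7 kcal/mol at ωB97X-D/def2-TZVP and 32.4 kcal/mol at M06-2X/def2-TZVP.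

The last question is the end point. The step closes with a -5.1 kcal/mol reaction energy in free energy (low modes after Grimme, 1 atm) between the separate, relaxed molecules of the two sides at M06-2X/def2-TZVP//B3LYP-D3(BJ)/def2-SVP in the gas phase.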